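The forecaster thought first of a dipole that should add across a double bond. The step as drawn is `CC(C)(C)[N+:9](=[CH2:5])[O-:6].FC(F)(F)[CH:4]=[CH2:2]>>CC(C)(C)[N:9]1[CH2:5][C@@H:4](C(F)(F)F)[CH2:2][O:6]1`. The step drawn here, read from left to right, is a 1,3-dipolar cycloaddition of a nitrone to an alkene. Partner A is `[CH2:5]=[N+:9]([O-:6])C(C)(C)C`, which bears C5, O6 and N9, and partner B is `[CH2:2]=[CH:4]C(F)(F)F`, which bears C2 and C4.

The structures can be read directly. In partner A, N9 carries the tert-butyl group and a formal positive charge, O6 carries a formal negative charge, and C5 is a methylene end joined to N9 by a double bond. In partner B, C4 bears the trifluoromethyl group and C2 is the terminal methylene end of the double bond. C5-C4 and O6-C2 are the new bonds, and they close a five-membered ring of N9, C5, C4, C2 and O6. C5-N9 drops to a single bond, and so does C4-C2. The path discussed here is the exo one.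

The forecaster reasoned that the trifluoromethyl group would lower the empty orbital of the alkene and polarize it. It expected O6-C2 to be the more advanced of the new bonds at the transition state. C5-C4 should lag there, since it forms at the carbon that bears the trifluoromethyl group. The forecaster assumed comfortable distances for both new bonds, of the kind typical for additions of this sort. The forecaster reasoned that the better orbital match should help somewhat and that the tert-butyl group should add a little cost. The forecaster inferred its figure for the barrier from that balance. The forecaster judged that closing the ring would release much energy. It concluded that the transition state would be early, with two long forming bonds and little bond formation yet.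

How long are the new bonds in the computed structures? For the bond at the substituted carbon, the optimised geometry has C5-C4 at 2.18 Å at the transition state and C5-C4 at 1.55 Å at the product end of the path. The blind forecast of 2.32 Å for C5-C4 at the transition state came out 0.14 Å too long, which counts as a hit. The bond at the terminal carbon appears as O6-C2 at 2.03 Å and O6-C2 at 1.43 Å at the product end of the path. The blind forecast of 2.14 Å for O6-C2 at the transition state came out 0.11 Å too long, which counts as a hit.

The next question is how far the bonding has moved, and by bond order is meant the Wiberg bond order in the IAO basis, by charge the IAO charge, at B3LYP-D3(BJ)/def2-SVP. The new bonds appear as C5-C4 with a bond order of 0.39 at the transition state and O6-C2 with a bond order of 0.41. The bonds of the two partners stand at C5-N9 with a bond order of 1.39, C4-C2 with a bond order of 1.47 and N9-O6 with a bond order of 1.21. C5-C4 stands at 39% of its change in bond order, and O6-C2 stands at 41% of its change in bond order. The two forming bonds have made 40% of their change in bond order on average. On the position of this saddle point, the blind forecast that the transition state would be early does not hold: the transition state is central. The path has a single stage.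

What do the frontier orbitals of the two molecules look like? The calculation places the HOMO of partner A at -6.0 eV at B3LYP-D3(BJ)/def2-SVP and the LUMO of partner B at -0.9 eV at B3LYP-D3(BJ)/def2-SVP. The gap from the HOMO of partner B to the LUMO of partner A at B3LYP-D3(BJ)/def2-SVP, 7.8 eV, is larger than the gap from the HOMO of partner A to the LUMO of partner B at B3LYP-D3(BJ)/def2-SVP, 5.2 eV. Between the two molecules, partner A has given up 0.07 e of charge at the transition state, and partner B has taken up 0.07 e of charge at the transition state.

The energies come next, and what follows is electronic energy at B3LYP-D3(BJ)/def2-TZVP on geometries from B3LYP-D3(BJ)/def2-SVP in the gas phase, with each barrier counted from the separated molecules, wherever nothing else is named. For the whole step the calculation has a reaction energy of -25.7 kcal/mol at B3LYP-D3(BJ)/def2-TZVP//B3LYP-D3(BJ)/def2-SVP in the gas phase, in electronic energy, between the separate, relaxed molecules of the two sides. What does it cost to bring the partners into their saddle-point shapes? The electronic distortion energy of partner A at B3LYP-D3(BJ)/def2-SVP in the gas phase, 12.6 kcal/mol, is larger than that of partner B, 10.8 kcal/mol. Against this cost stands an electronic interaction energy of -19.5 kcal/mol between the two distorted partners at the transition state at B3LYP-D3(BJ)/def2-SVP in the gas phase. The 12.6 kcal/mol of electronic energy to distort partner A, the 10.8 kcal/mol of electronic energy to distort partner B and the electronic interaction energy of -19.5 kcal/mol between them add up to the barrier of 3.9 kcal/mol in electronic energy above the separated molecules at B3LYP-D3(BJ)/def2-SVP in the gas phase.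

How high is the climb in the end? The calculation arrives at a barrier of 9.4 kcal/mol at B3LYP-D3(BJ)/def2-TZVP//B3LYP-D3(BJ)/def2-SVP in the gas phase, in electronic energy, above the separated molecules. The blind forecast of 13.0 kcal/mol for the barrier in electronic energy above the separated molecules at B3LYP-D3(BJ)/def2-TZVP//B3LYP-D3(BJ)/def2-SVP in the gas phase came out 3.6 kcal/mol too high. With the geometries unchanged, a better level, ωB97M-V/def2-TZVP, gives this step a barrier of 9.0 kcal/mol and a reaction energy of -36.3 kcal/mol.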